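`[H]/N=[C:5](/C)[O:6][C:1](=C)[O:8]C`

The bond C5-O8 has to be made, and the bonds C5-O6 and C1-O8 have to be broken, in `[H]/N=[C:5](/C)[O:6][C:1](=C)[O:8]C>>[H]/N=[C:5](/C)[O:8]C.C=[C:1]=[O:6]`. Steps of two public data sets, computed anew, with the same pattern of forming, breaking and order-changing bonds between the same elements make up its class.

What does the single reactant hold? `[H]/N=[C:5](/C)[O:6][C:1](=C)[O:8]C` is an open-chain molecule with no ring, in which O6 links C5 and C1. C5 carries a methyl group and a double bond to a nitrogen, and that nitrogen bears one hydrogen. C1 carries a double bond to a methylene end and, beside O6, another oxygen, O8. O8 bears a methyl group. No atom of the molecule is drawn with a formal charge.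

Which atoms take part in the change? There are four: C5, O6, C1 and O8. In the reactant both oxygens stand on C1, and of the two, O6 alone is bonded to C5. The two methyl groups, the nitrogen with its hydrogen and the methylene end stay as drawn: none of their bonds is made or broken.

What shape do the reacting atoms take at the saddle point? There C5, O6, C1 and O8 form a ring of four atoms. Each side of that ring is one of the four bonds that change.

What comes out? The one molecule parts into two. `[H]/N=[C:5](/C)[O:8]C` has the new bond C5-O8, so C5 now bears O8 and its methyl group where O6 stood. `C=[C:1]=[O:6]`, ketene, keeps O6 on C1, and C1-O6 rises to a double bond. C1 now bears that double bond and the one to the methylene end.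

Geometries from B3LYP-D3(BJ)/def2-SVP; on them electronic energies in the gas phase, barriers from the minimum at the reactant end of the path.

-1.5 kcal/mol: by so much this step's barrier moves from B3LYP/def2-SVP, 51.0 kcal/mol, to B3LYP-D3(BJ)/def2-SVP, 49.5 kcal/mol. Among the 112 steps of its class computed alike the median move is -0.7 kcal/mol; between -1.5 kcal/mol and -0.1 kcal/mol lie eight of ten: this step lies at the lower edge of that span. A next step of this class computed alike: its barrier at B3LYP/def2-SVP plus the class's median, give or take 0.8 kcal/mol, is what to expect at B3LYP-D3(BJ)/def2-SVP: it held in eight of ten or more of these steps. For this step too the sum came within the allowance: 50.3 kcal/mol, 0.8 kcal/mol from its barrier at B3LYP-D3(BJ)/def2-SVP; with nothing added the two barriers lie 1.5 kcal/mol apart; this step is itself among the 112 steps counted.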